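What sits on the reacting atoms? In `C[C:3]([CH:4]=[CH2:7])=[CH2:9].O=C1C=CC(=O)[CH:2]=[C:1]1Br>>C[C:3]1=[CH:4][CH2:7][C@H:2]2C(=O)C=CC(=O)[C@@:1]2(Br)[CH2:9]1`, the diene carbons run C9, C3, C4, C7, with a methyl group on C3. On the ring partner, C1 carries bromine and C2 carries hydrogen, and each of them stands next to a carbonyl carbon. Two bonds form, C7-C2 and C9-C1. C4-C3 rises to a double bond. C7-C4 drops to a single bond, C3-C9 drops to a single bond, and C2-C1 drops to a single bond.

The step drawn here, read from left to right, is a Diels-Alder reaction.

How high is the climb, and how much energy comes back? The forecaster reasoned that the quinone was a strongly electron-poor partner. It expected that partner to keep the barrier from being large. The forecaster reasoned that C1 would become a fully substituted carbon bearing bromine, and it expected that centre to keep the barrier from being tiny. The reaction should release a great deal of energy, because two pi bonds would become two sigma bonds. The forecaster thought that the substituted C1 and the lost conjugation of the quinone would reduce that release somewhat.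

One convention has to be fixed before any energy: the level is ωB97M-V/def2-TZVP//B3LYP-D3(BJ)/def2-SVP in the gas phase, the energies are given in electronic energy and a barrier is counted from the separated molecules, unless something else is named. The climb comes out as a barrier of 13.5 kcal/mol at ωB97M-V/def2-TZVP//B3LYP-D3(BJ)/def2-SVP in the gas phase, in electronic energy, above the separated molecules. The blind forecast of 16.0 kcal/mol for the barrier in electronic energy above the separated molecules at ωB97M-V/def2-TZVP//B3LYP-D3(BJ)/def2-SVP in the gas phase was 2.5 kcal/mol too high.

Is that bare number the one to quote? Nuclear motion is the next thing to ask about, and the calculation finds a barrier of 14.9 kcal/mol at ωB97M-V/def2-TZVP//B3LYP-D3(BJ)/def2-SVP in the gas phase, in electronic energy with zero-point energy, above the separated molecules. The thermal step brings a barrier of 14.3 kcal/mol at ωB97M-V/def2-TZVP//B3LYP-D3(BJ)/def2-SVP in the gas phase, in enthalpy, above the separated molecules. Free energy comes next, with a barrier of 28.5 kcal/mol at ωB97M-V/def2-TZVP//B3LYP-D3(BJ)/def2-SVP in the gas phase, in free energy (harmonic, 1 atm), above the separated molecules. The treatment of the low modes yields a barrier of 28.9 kcal/mol at ωB97M-V/def2-TZVP//B3LYP-D3(BJ)/def2-SVP in the gas phase, in free energy (low modes after Grimme, 1 atm), above the separated molecules.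

What does a free energy refer to? A standard state is the reference pressure or concentration of the species at which a free energy is quoted. Moving to a concentration gives a barrier of 26.6 kcal/mol at ωB97M-V/def2-TZVP//B3LYP-D3(BJ)/def2-SVP in the gas phase, in free energy (harmonic, 1 M), above the separated molecules. The same move with the Grimme treatment leaves a barrier of 27.1 kcal/mol at ωB97M-V/def2-TZVP//B3LYP-D3(BJ)/def2-SVP in the gas phase, in free energy (low modes after Grimme, 1 M), above the separated molecules.

Where does the step lead? The two sides show a -47.7 kcal/mol reaction energy at ωB97M-V/def2-TZVP//B3LYP-D3(BJ)/def2-SVP in the gas phase, in electronic energy, between the separate, relaxed molecules of the two sides. The blind forecast of -36.0 kcal/mol for the reaction energy in electronic energy between the separate, relaxed molecules of the two sides at ωB97M-V/def2-TZVP//B3LYP-D3(BJ)/def2-SVP in the gas phase was 11.7 kcal/mol too high. The path has a -43.9 kcal/mol reaction energy at ωB97M-V/def2-TZVP//B3LYP-D3(BJ)/def2-SVP in the gas phase, in electronic energy, between the minima at the two ends of the path. Its ends also carry a -39.9 kcal/mol reaction energy at B3LYP-D3(BJ)/def2-SVP in the gas phase, in electronic energy, between the minima at the two ends of the path.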